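The bond to be made in `C[C:6]#[N+:2][N-:1][C:4](c1ccncc1)=[CH2:9]>>C[C:6]1=[N:2][N:1]=[C:4](c2ccncc2)[CH2:9]1` is C6-C9; the bonds to be reduced in order are C6-N2 and C4-C9, and N1-C4 gains double-bond character. As drawn, from left to right, this step is a 1,5-electrocyclisation of an N-vinyl nitrile imine.

The reacting chain of the reactant runs C6, N2, N1, C4, C9: five atoms in a row. C6 carries a methyl group and is triply bonded to N2, which bears the formal positive charge. N2 is singly bonded to N1, which bears the formal negative charge and has no substituent beyond its two chain neighbours. N1 is singly bonded to C4, and C4 carries a pyridine ring, attached through the ring carbon para to the ring nitrogen. C4 is doubly bonded to C9, the methylene end of the chain, which bears two hydrogens. The two ends of the chain are C6 and C9, and the step joins these two atoms. No bond breaks: every other change is one of order. The C6-N2 triple bond drops to a double bond, C4-C9 drops to a single bond, and N1-C4 rises to a double bond. N1-N2 is drawn as a single bond on both sides. The product is a neutral five-membered ring closed by the new C6-C9 bond, with both formal charges gone. In it, C6 bears the methyl group and C4 the pyridine ring, each as a ring carbon with a carbon-nitrogen double bond, and C9 is a ring methylene. The pyridine nitrogen is outside the reacting chain.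

On geometries from B3LYP-D3(BJ)/def2-SVP throughout: electronic energies in the gas phase, with barriers from the reactant at its lowest located minimum. From B3LYP/def2-SVP to B3LYP-D3(BJ)/def2-SVP this step's barrier goes from 19.1 kcal/mol to 17.8 kcal/mol: by -1.3 kcal/mol. That move has a median of -1.5 kcal/mol in its class (100 steps computed alike) and runs from -2.0 kcal/mol to -0.7 kcal/mol in eight of ten: this step lies inside that span. A next step of this class computed alike: its barrier at B3LYP/def2-SVP plus the class's median, give or take 0.8 kcal/mol, is what to expect at B3LYP-D3(BJ)/def2-SVP: it held in eight of ten or more of these steps. For this step the sum is 17.6 kcal/mol and the barrier at B3LYP-D3(BJ)/def2-SVP 17.8 kcal/mol: 0.2 kcal/mol apart, within the allowance; taken as it is, the barrier at B3LYP/def2-SVP misses that at B3LYP-D3(BJ)/def2-SVP by 1.3 kcal/mol; this step is itself among the 100 steps counted.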